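I start with the bonds in `NO[C:5](=O)[CH2:9][C:2](=[O:1])[NH2:3]>>[O:1]=[C:2]=[CH2:9].NO[C:5](=O)[NH2:3]`. C5-N3 forms. C9-C5 breaks. C2-N3 breaks. C9-C2 rises to a double bond.

I read the rest off the structures. The reactant `NO[C:5](=O)[CH2:9][C:2]([NH2:3])=[O:1]` has two carbonyl carbons, C2 and C5, joined through the methylene carbon C9. N3 is bonded to C2, and so is O1. C5 carries the oxygen that leads on to the terminal nitrogen. So N3 moves from C2 to C5 in the same step, and C9 stays with C2. That leaves two products: `[CH2:9]=[C:2]=[O:1]`, which holds O1, C2 and C9, and `NO[C:5]([NH2:3])=O`, where N3 now stands on C5. At the saddle point, four of the five labelled atoms form a ring: C5, N3, C2 and C9. The fifth atom, O1, lies outside it.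

Now I fix the geometries. The saddle point and the minima on both sides were optimised at B3LYP-D3(BJ)/def2-SVP in the gas phase. The other two levels, B3LYP/def2-SVP and ωB97M-V/def2-TZVP, are single points on those geometries. How high is the barrier for this step? How far does that number differ from level to level? And what about the reaction energy?

I need a convention before any energy. What follows is electronic energy at B3LYP-D3(BJ)/def2-SVP in the gas phase wherever nothing else is named, with each barrier counted from the minimum at the reactant end of the path. I begin where the geometries were found, and the calculation gives a barrier in electronic energy above the minimum at the reactant end of the path at B3LYP-D3(BJ)/def2-SVP in the gas phase that comes to 71.3 kcal/mol. Next I strip the dispersion term and keep the basis set. That single point comes out as a barrier in electronic energy above the minimum at the reactant end of the path at B3LYP/def2-SVP//B3LYP-D3(BJ)/def2-SVP in the gas phase that comes to 72.3 kcal/mol. One single point remains. Here I write down a barrier in electronic energy above the minimum at the reactant end of the path at ωB97M-V/def2-TZVP//B3LYP-D3(BJ)/def2-SVP in the gas phase that comes to 72.1 kcal/mol.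

Now the reaction energies, taken in the same order. I begin again where the geometries were found and note a reaction energy in electronic energy between the minima at the two ends of the path at B3LYP-D3(BJ)/def2-SVP in the gas phase that comes to 28.5 kcal/mol. The next single point gives a reaction energy in electronic energy between the minima at the two ends of the path at B3LYP/def2-SVP//B3LYP-D3(BJ)/def2-SVP in the gas phase that comes to 28.4 kcal/mol. The remaining one stands at a reaction energy in electronic energy between the minima at the two ends of the path at ωB97M-V/def2-TZVP//B3LYP-D3(BJ)/def2-SVP in the gas phase that comes to 27.6 kcal/mol.

Last come the shifts in the barrier. I take the dispersion term again. At B3LYP-D3(BJ)/def2-SVP, in electronic energy, the D3(BJ) dispersion term moves the barrier, counted from the minimum at the reactant end of the path, by 1.0 kcal/mol, which counts as about the same. Then the other single point. Going from B3LYP-D3(BJ)/def2-SVP to ωB97M-V/def2-TZVP//B3LYP-D3(BJ)/def2-SVP, in electronic energy in the gas phase, moves the barrier, counted from the minimum at the reactant end of the path, by 0.8 kcal/mol, which counts as about the same.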